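`CC(=O)CC[C:4](C)([CH3:1])[Se@@:8](C)=[O:6]`

Can you walk me through which bonds change in this selenium compound, and how high the climb is?

Gladly, and we will take it slowly. Three bonds have to be made or broken: H1-O6 has to be made, while H1-C1 and C4-Se8 have to be broken. Here is the step as drawn: `CC(=O)CC[C:4](C)([CH3:1])[Se@@:8](C)=[O:6]>>CC(=O)CC[C:4](C)=[CH2:1].C[Se:8][OH:6]`. As drawn, from left to right, this step is a selenoxide syn elimination.

Read the left side atom by atom. C4 carries four groups: C1, a second methyl group, Se8, and a chain of two methylene groups that runs on to a carbonyl group with a methyl group at its far end. C1 is a methyl carbon too, and H1 is one of its three hydrogens. Se8 carries O6, drawn with a double bond, and a methyl group of its own. Now read the right side, where there are two molecules. In the one with the carbonyl group, C1-C4 rises to a double bond, and C4 keeps its methyl group and its chain. In the other, Se8 keeps its methyl group, its bond to O6 drops to a single bond, and O6 carries the former H1.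

For everything that comes next, the level is B3LYP-D3(BJ)/def2-SVP in the gas phase, the energies are given in electronic energy and a barrier is counted from the minimum at the reactant end of the path, unless something else is named. For the bonds, charges are IAO charges and bond orders are Wiberg bond orders in the IAO basis.

Now watch H1 between C1 and O6, and keep an eye on C4 and Se8. 27% of the way along the stretch of the path in which the bonds change, the electronic energy at B3LYP-D3(BJ)/def2-SVP in the gas phase lies 11.0 kcal/mol above the minimum at the reactant end of the path; H1-O6 measures 1.83 Å (bond order 0.09), H1-C1 measures 1.12 Å (0.85), C4-Se8 measures 2.40 Å (0.65).

The path runs in one stage. Where does the transition state lie? The transition state lies at 58% of the stretch of the path in which the bonds change. The climb to that saddle point comes out as a 19.2 kcal/mol barrier above the minimum at the reactant end of the path, in electronic energy at B3LYP-D3(BJ)/def2-SVP in the gas phase. Beside it stands a 28.1 kcal/mol barrier above the minimum at the reactant end of the path, in electronic energy at ωB97M-V/def2-TZVP//B3LYP-D3(BJ)/def2-SVP in the gas phase.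

How far have the three forming and breaking bonds come by the transition state? The three forming and breaking bonds have made 48% of their change in bond order at the transition state, on average: by that measure (under 40% early, over 60% late) it is central; where it lies on the way, in per cent of the stretch, is another measure. And how do H1-C1 and H1-O6 compare there? At the transition state, H1-C1 and H1-O6 are about equally far along. Do H1-C1 and H1-O6 change together or one after the other along the path? Along the path H1-C1 and H1-O6 change together. At what point of the stretch has each of the three bonds reached the middle of its change? H1-C1 has made half of its change by 59% of the stretch of the path in which the bonds change, H1-O6 has made half of its change by 59% of that stretch, and C4-Se8 has made half of its change by 57% of that stretch.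

Now look once more at H1, O6, C1, C4 and Se8. 100% of the way along the stretch of the path in which the bonds change, the electronic energy at B3LYP-D3(BJ)/def2-SVP in the gas phase lies 3.5 kcal/mol above the minimum at the reactant end of the path; H1-O6 measures 0.99 Å (bond order 0.79), H1-C1 measures 1.90 Å (0.08), C4-Se8 measures 2.88 Å (0.07). The point at 100% of that stretch is not the path's end: its energy stands 9.3 kcal/mol above the minimum at the product end of the path. The calculation gives a -5.8 kcal/mol reaction energy between the minima at the two ends of the path, in electronic energy at B3LYP-D3(BJ)/def2-SVP in the gas phase.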